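`COC(=O)[C:3](C)=[N+:2]=[N-:5].c1cc([C:6]#[CH:9])ccn1`

The diazo carbon C3 carries a methyl group and a methyl ester group, and N2 links it to the terminal nitrogen N5. In the alkyne, C6 carries a pyridine ring and C9 carries a hydrogen atom. The reaction as drawn is `COC(=O)[C:3](C)=[N+:2]=[N-:5].c1cc([C:6]#[CH:9])ccn1>>COC(=O)[C@:3]1(C)[N:2]=[N:5][CH:9]=[C:6]1c1ccncc1`. As drawn, from left to right, this step is a 1,3-dipolar cycloaddition of a diazo compound to an alkyne. The bonds C3-C6 and N5-C9 form, so a five-membered ring closes, and C3 keeps both its methyl group and its ester group.

The forecaster reasoned that the ester group would lower the frontier orbitals of the diazo compound. It reasoned that the pyridine ring would raise the filled orbital of the alkyne. The methyl group on C3 was thought to add to the barrier at the forming C3-C6 bond. The forecaster reasoned that two pi bonds would give way to two sigma bonds, and that the step should release energy. It expected the new quaternary carbon at C3 to temper that release.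

For the numbers that follow, here the level is ωB97M-V/def2-TZVP//B3LYP-D3(BJ)/def2-SVP in the gas phase, energies are told in electronic energy and a barrier is measured from the separated molecules, save where something else is named. The calculation finds a barrier that comes to 17.0 kcal/mol above the separated molecules, in electronic energy at ωB97M-V/def2-TZVP//B3LYP-D3(BJ)/def2-SVP in the gas phase. The blind forecast of 17.0 kcal/mol for the barrier in electronic energy above the separated molecules at ωB97M-V/def2-TZVP//B3LYP-D3(BJ)/def2-SVP in the gas phase proved exactly right, which counts as a hit.

The next kind of energy brings a barrier that comes to 17.8 kcal/mol above the separated molecules, in electronic energy with zero-point energy at ωB97M-V/def2-TZVP//B3LYP-D3(BJ)/def2-SVP in the gas phase. Going from electronic energy to electronic energy with zero-point energy at B3LYP-D3(BJ)/def2-SVP in the gas phase moves the barrier, counted from the separated molecules, by 0.8 kcal/mol: the two values count as about the same. Enthalpy comes next, with a barrier that comes to 17.3 kcal/mol above the separated molecules, in enthalpy at ωB97M-V/def2-TZVP//B3LYP-D3(BJ)/def2-SVP in the gas phase. Going from electronic energy to enthalpy at B3LYP-D3(BJ)/def2-SVP in the gas phase moves the barrier, counted from the separated molecules, by 0.3 kcal/mol: the two values count as about the same. The step then stands at a barrier that comes to 30.7 kcal/mol above the separated molecules, in free energy (harmonic, 1 atm) at ωB97M-V/def2-TZVP//B3LYP-D3(BJ)/def2-SVP in the gas phase. Going from electronic energy to free energy (harmonic, 1 atm) at B3LYP-D3(BJ)/def2-SVP in the gas phase raises the barrier, counted from the separated molecules, by 13.7 kcal/mol.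

The treatment of low modes after Grimme gives each vibration an entropy between that of a harmonic oscillator and that of a free rotor, nearer the rotor the softer the vibration, while zero-point energy and enthalpy stay harmonic. This treatment brings a barrier that comes to 31.6 kcal/mol above the separated molecules, in free energy (low modes after Grimme, 1 atm) at ωB97M-V/def2-TZVP//B3LYP-D3(BJ)/def2-SVP in the gas phase. A change of standard state leads to a barrier that comes to 28.8 kcal/mol above the separated molecules, in free energy (harmonic, 1 M) at ωB97M-V/def2-TZVP//B3LYP-D3(BJ)/def2-SVP in the gas phase. With the low modes treated as just described, the same change leads to a barrier that comes to 29.7 kcal/mol above the separated molecules, in free energy (low modes after Grimme, 1 M) at ωB97M-V/def2-TZVP//B3LYP-D3(BJ)/def2-SVP in the gas phase.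

A second starting point for the count is the complex that the two molecules form. There the calculation shows a barrier that comes to 22.5 kcal/mol above the complex of the two partners, in electronic energy at ωB97M-V/def2-TZVP//B3LYP-D3(BJ)/def2-SVP in the gas phase. The corresponding value for the treated low modes is a barrier that comes to 24.7 kcal/mol above the complex of the two partners, in free energy (low modes after Grimme, 1 atm) at ωB97M-V/def2-TZVP//B3LYP-D3(BJ)/def2-SVP in the gas phase. Counted from the complex of the two partners the barrier in electronic energy at B3LYP-D3(BJ)/def2-SVP in the gas phase is 7.4 kcal/mol higher than counted from the separated molecules. Keep basis-set superposition in mind: with a double-zeta basis, partners that sit close use each other's basis functions, so the complex and the saddle point both come out a few kcal/mol too low relative to the separated molecules.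

The step leads to a reaction energy of -44.4 kcal/mol between the minima at the two ends of the path, in electronic energy at ωB97M-V/def2-TZVP//B3LYP-D3(BJ)/def2-SVP in the gas phase. It also shows a reaction energy of -40.1 kcal/mol between the minima at the two ends of the path, in electronic energy at B3LYP-D3(BJ)/def2-SVP in the gas phase. It further shows a reaction energy of -50.0 kcal/mol between the separate, relaxed molecules of the two sides, in electronic energy at ωB97M-V/def2-TZVP//B3LYP-D3(BJ)/def2-SVP in the gas phase. The blind forecast of -45.0 kcal/mol for the reaction energy in electronic energy between the separate, relaxed molecules of the two sides at ωB97M-V/def2-TZVP//B3LYP-D3(BJ)/def2-SVP in the gas phase proved 5.0 kcal/mol too high.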